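`C/[N:5]=[C:9](\c1cccc(Cl)c1)[N:2]=[N+:4]=[N-:7]`

Start at C9. In the drawing this carbon carries a phenyl ring with a chlorine at the meta position, an azide group bound through N2, and a double bond to N5. N5 carries a methyl group. The azide group runs N2, N4, N7, with the formal positive charge on N4 and the formal negative charge on N7. N5 and N7 are thus linked through a chain of three atoms: C9, N2 and N4. What does the step make of that chain? As drawn, it reads `C/[N:5]=[C:9](\c1cccc(Cl)c1)[N:2]=[N+:4]=[N-:7]>>C[n:5]1[c:9](-c2cccc(Cl)c2)[n:2][n:4][n:7]1`.

On the right the chain has closed. N5-N7 forms, and no bond is drawn as broken. The ring counts five atoms, N5, C9, N2, N4 and N7, with the methyl group on N5 and the chlorophenyl group on C9. The formal charges of the azide group are gone. N5-C9, a double bond on the left, and C9-N2, a single bond on the left, are both ring bonds on the right. As drawn, from left to right, this step is an azide-tetrazole ring closure.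

Which structures do the numbers rest on? The saddle point and the minima on both sides were optimised at B3LYP-D3(BJ)/def2-SVP, in the gas phase. Every other level in this text is a single point on those structures. Two questions are open. How high is the barrier between the azide and the ring? And how far does that number differ from level to level? Energies are given in electronic energy at B3LYP-D3(BJ)/def2-SVP in the gas phase, unless something else is named, and a barrier is counted from the reactant at its lowest located minimum.

What does each of the other levels do to the barrier? Begin with the level that has another basis set. Set against B3LYP-D3(BJ)/def2-SVP, B3LYP/6-31G(d)//B3LYP-D3(BJ)/def2-SVP moves the barrier, counted from the reactant at its lowest located minimum, by 0.9 kcal/mol, which counts as about the same, both in electronic energy in the gas phase (this shift includes the effect of dropping the dispersion correction). Then comes the dispersion term on its own. At B3LYP-D3(BJ)/def2-SVP, in electronic energy, the D3(BJ) dispersion term moves the barrier, counted from the reactant at its lowest located minimum, by 0.6 kcal/mol, which counts as about the same. Next in the row is a change of functional on the same basis set. Set against B3LYP-D3(BJ)/def2-SVP, PBE0-D3(BJ)/def2-SVP//B3LYP-D3(BJ)/def2-SVP moves the barrier, counted from the reactant at its lowest located minimum, by 0.5 kcal/mol, which counts as about the same, both in electronic energy in the gas phase. The change after that is one of basis set. Set against B3LYP-D3(BJ)/def2-SVP, PBE0-D3(BJ)/def2-TZVP//B3LYP-D3(BJ)/def2-SVP moves the barrier, counted from the reactant at its lowest located minimum, by 0.8 kcal/mol, which counts as about the same, both in electronic energy in the gas phase. One further functional remains. Set against B3LYP-D3(BJ)/def2-SVP, ωB97X-D/def2-SVP//B3LYP-D3(BJ)/def2-SVP raises the barrier, counted from the reactant at its lowest located minimum, by 1.2 kcal/mol, both in electronic energy in the gas phase.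

With the shifts told, the barriers themselves can stand in a row, in the same order. Keeping the structures of the saddle point and of the minima on both sides as B3LYP-D3(BJ)/def2-SVP gave them, the barrier in electronic energy above the reactant at its lowest located minimum in the gas phase is 13.1 kcal/mol at B3LYP-D3(BJ)/def2-SVP, 12.2 kcal/mol at B3LYP/6-31G(d), 13.7 kcal/mol at B3LYP/def2-SVP, 13.6 kcal/mol at PBE0-D3(BJ)/def2-SVP, 13.9 kcal/mol at PBE0-D3(BJ)/def2-TZVP and 14.3 kcal/mol at ωB97X-D/def2-SVP.

How do the two sides of the step stand against each other, the open chain and the ring? The step comes out with a -18.0 kcal/mol reaction energy in electronic energy between the separate, relaxed molecules of the two sides at B3LYP-D3(BJ)/def2-SVP in the gas phase. Beside it stands a -20.4 kcal/mol reaction energy in electronic energy between the separate, relaxed molecules of the two sides at B3LYP/6-31G(d)//B3LYP-D3(BJ)/def2-SVP in the gas phase, and then a -17.7 kcal/mol reaction energy in electronic energy between the separate, relaxed molecules of the two sides at B3LYP/def2-SVP//B3LYP-D3(BJ)/def2-SVP in the gas phase. The next level brings a -22.9 kcal/mol reaction energy in electronic energy between the separate, relaxed molecules of the two sides at PBE0-D3(BJ)/def2-SVP//B3LYP-D3(BJ)/def2-SVP in the gas phase. After it comes a -22.7 kcal/mol reaction energy in electronic energy between the separate, relaxed molecules of the two sides at PBE0-D3(BJ)/def2-TZVP//B3LYP-D3(BJ)/def2-SVP in the gas phase. The row closes with a -23.2 kcal/mol reaction energy in electronic energy between the separate, relaxed molecules of the two sides at ωB97X-D/def2-SVP//B3LYP-D3(BJ)/def2-SVP in the gas phase.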